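`C/[N:5]=[C:7](\C)[O:3][c:4]1ccc(-c2ccco2)cc1`

C4-N5 has to be made and C4-O3 has to be broken, and the step in full is this: `C/[N:5]=[C:7](\C)[O:3][c:4]1ccc(-c2ccco2)cc1>>C[N:5]([C:7](C)=[O:3])[c:4]1ccc(-c2ccco2)cc1`. As drawn, from left to right, this step is a Chapman rearrangement.

Reactant first, for my own later reference. It is an imidate: O3 is bonded to C7 and to C4, and C7 carries a methyl group and a double bond to N5. N5 has two partners as drawn, C7 and the carbon of its own methyl group. C4 is a carbon of a six-membered benzene ring. Para to C4 on that ring sits a furan, a five-membered ring with one oxygen, attached through the carbon next to that oxygen.

Along the chain C4, O3, C7, N5, the two atoms O3 and C7 separate C4 from N5 in the reactant. C4 passes from O3 to N5, the two ends of the unit around C7. The new bond C4-N5 forms at the ring carbon that held O3, and C4-O3 is lost. C7-N5 drops to a single bond and O3-C7 rises to a double bond.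

The product is an amide and an isomer of the reactant. N5 has three partners in it: the methyl carbon, C7 and C4. O3 has one partner, C7. Every atom is neutral as drawn, on both sides of the arrow.

Every structure stays as optimised in the gas phase; a solvent model changes the energy alone; barriers are told in electronic energy, at B3LYP-D3(BJ)/def2-SVP; each barrier stands above the reactant at its lowest located minimum. From the gas phase to a conductor-like polarizable continuum model of acetonitrile this step's barrier goes from 40.1 kcal/mol to 37.1 kcal/mol: a change of -3.0 kcal/mol. Looking at all 151 counted steps of this class, a median shift of -2.1 kcal/mol is found, and a span of -3.5 kcal/mol to -1.1 kcal/mol for eight of ten; this step belongs to those counted and lies within that span. For a further step that belongs to this class, take 2.1 kcal/mol off the value in the gas phase, and the result estimates that step's barrier in the conductor-like model of acetonitrile, the margin being 1.4 kcal/mol, the span's greatest distance from the median; that margin is on the change of medium alone; more than half of the median shift is margin here (1.4 kcal/mol of 2.1 kcal/mol): the direction carries to a further step, the size much less so. Taking this step as the case, 40.1 kcal/mol less 2.1 kcal/mol is 38.0 kcal/mol; the barrier computed in the conductor-like model of acetonitrile is 37.1 kcal/mol, and that leaves 0.9 kcal/mol, inside the margin; without the 2.1 kcal/mol of the rule the gap is 3.0 kcal/mol.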